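`C[N-:9][N+:7]#[C:6]C(F)(F)F.c1coc(C[C:2]#[CH:3])n1`

Two bonds have to be made in this step, C6-C3 and N9-C2, and the drawing shows none that is broken outright: `C[N-:9][N+:7]#[C:6]C(F)(F)F.c1coc(C[C:2]#[CH:3])n1>>C[n:9]1[n:7][c:6](C(F)(F)F)[cH:3][c:2]1Cc1ncco1`. As drawn, from left to right, this step is a 1,3-dipolar cycloaddition of a nitrile imine to an alkyne.

One reactant, `C[N-:9][N+:7]#[C:6]C(F)(F)F`, has its reacting atoms joined in a row: N9 carries a methyl group and the formal negative charge, N7 carries the formal positive charge, and C6 carries the trifluoromethyl group, with a triple bond drawn between N7 and C6. The other reactant, `c1coc(C[C:2]#[CH:3])n1`, is a terminal alkyne: C3 carries the hydrogen, and C2 carries a methylene group that links the triple bond to an oxazole ring. The product, `C[n:9]1[n:7][c:6](C(F)(F)F)[cH:3][c:2]1Cc1ncco1`, holds a new five-membered ring that bears the methyl group, the trifluoromethyl group and the methylene link to the oxazole. Around that ring run N9, N7, C6, C3 and C2, in this sequence, and C3 keeps its hydrogen. C3 joins C6 and C2 joins N9, so the methylene link stands next to the methylated nitrogen. C6-N7 and C3-C2, each drawn as a triple bond in its reactant, are ring bonds in the drawn product, and the formal charges on N9 and N7 are gone from the drawing.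

The setting, unless another is named: electronic energy, B3LYP-D3(BJ)/def2-SVP, the gas phase, with a barrier measured from the complex of the two partners. The bond orders are of Wiberg's kind, in the IAO basis. The atoms to watch on the way are the two pairs, C6 with C3 and N9 with C2. 3% into the stretch of the path in which the bonds change, the electronic energy at B3LYP-D3(BJ)/def2-SVP in the gas phase stands at 7.3 kcal/mol above the complex of the two partners; C6-C3 is 2.50 Å long (bond order 0.09), N9-C2 is 2.72 Å long (0.06).

Where does the transition state lie? The transition state comes at 18% of the stretch of the path in which the bonds change. The height of that saddle point is a 9.5 kcal/mol barrier above the complex of the two partners, in electronic energy at B3LYP-D3(BJ)/def2-SVP in the gas phase. Beside it stands an 11.7 kcal/mol barrier above the complex of the two partners, in electronic energy at ωB97M-V/def2-TZVP//B3LYP-D3(BJ)/def2-SVP in the gas phase.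

How far have the two forming bonds changed at that saddle point, and does that make it early or late? At the transition state the two forming bonds stand, on average, at 15% of their change in bond order; under 40% counts as early and over 60% as late, so it is early; the per cent of the stretch measures something else, the place on the way.

The next place to inspect is again the pair C6-C3 and N9-C2. 99% into the stretch of the path in which the bonds change, the electronic energy at B3LYP-D3(BJ)/def2-SVP in the gas phase stands at 90.9 kcal/mol below the complex of the two partners; C6-C3 is 1.44 Å long (bond order 1.27), N9-C2 is 1.49 Å long (1.17). At 99% of that stretch the path is not yet at its end: the energy there lies 20.3 kcal/mol above the minimum at the product end of the path. The calculation finds a reaction energy of -111.2 kcal/mol between the minima at the two ends of the path, in electronic energy at B3LYP-D3(BJ)/def2-SVP in the gas phase.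

Do C6-C3 and N9-C2 change together, or one after the other? Along the path C6-C3 changes before N9-C2.

At which place on the path does each of the two reach the middle of its change? C6-C3 is half changed at 40% of the stretch of the path in which the bonds change, and N9-C2 is half changed at 59% of that stretch. Along the path the bonds change in one stage.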